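In the step `Fc1ccc(/[C:1]([CH3:2])=[CH:3]/[CH:4]=[O:6])cc1>>Fc1ccc([C:1](=[CH2:2])/[CH:3]=[CH:4]\[OH:6])cc1`, the reactant is an enal whose C1 carries a para-fluorophenyl group and the methyl carbon C2, while C3, bearing one hydrogen, links C1 to the aldehyde carbon C4. The step drawn here, read from left to right, is a [1,5] sigmatropic shift of hydrogen from a methyl group, cis to the carbonyl group, to the oxygen of an enone or enal, giving a dienol. The reacting hydrogen is H2, one of the three on C2, and the oxygen that receives it is O6, the carbonyl oxygen on C4. In the reactant, a double bond joins C1 to C3 and a second joins C4 to O6, and O6 bears no hydrogen. H2 passes from C2 to O6: H2-C2 breaks and H2-O6 forms. C2-C1 rises to a double bond, and C1-C3 drops to a single bond. C3-C4 rises to a double bond, and C4-O6 drops to a single bond. The product is a dienol with a methylene end at C2, which bears two hydrogens, and a hydroxyl group on C4, made up of O6 and H2. In the product, C1 stands between the methylene end and C3 and carries the para-fluorophenyl group, and C1 and O6 are drawn cis across C3-C4. One set of geometries, optimised at B3LYP-D3(BJ)/def2-SVP, serves both levels; all energies are electronic energies in the gas phase; reaction energies are differences between the reactant and the product, each at its lowest located minimum. This step's reaction energy is 5.8 kcal/mol at M06-2X/def2-TZVP and 7.6 kcal/mol at ωB97M-V/def2-TZVP: the reaction energy shifts by +1.8 kcal/mol. In this class, with 153 steps counted, the median shift is +1.8 kcal/mol, with eight of ten between +1.5 kcal/mol and +2.0 kcal/mol; this step, one of those counted, lies inside that span. For a further step of this class, add 1.8 kcal/mol to its reaction energy at M06-2X/def2-TZVP to estimate the one at ωB97M-V/def2-TZVP, give or take 0.3 kcal/mol, as far as that span reaches from the median; the margin tells how well the one level can stand in for the other in this class, not how accurate either is. Worked on this step, 5.8 kcal/mol plus 1.8 kcal/mol makes 7.6 kcal/mol: the value at ωB97M-V/def2-TZVP, to the tenth.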